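`CC(C)C[n:2]1[n:5][n:8][c:6](C(F)(F)F)[n:3]1`

C6-N8 and N2-N5 are the two bonds that have to break in `CC(C)C[n:2]1[n:5][n:8][c:6](C(F)(F)F)[n:3]1>>CC(C)C[N-:2][N+:3]#[C:6]C(F)(F)F.[N:5]#[N:8]`. No new bond has to form between atoms that start apart. C6-N3, N5-N8 and N3-N2 all stay in place and change order. Reading the drawing atom by atom: the five-membered ring runs N2, N5, N8, C6, N3 and back to N2, the branched alkyl chain hangs on N2, and the trifluoromethyl group hangs on C6. Cut C6-N8 and N2-N5 and the ring opens into two fragments: N5 and N8 leave as dinitrogen, with a triple bond between them, and the open chain keeps N2, N3 and C6. In the product as drawn, N2 carries the formal negative charge, N3 carries the formal positive charge, and C6-N3 is a triple bond.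

As drawn, from left to right, this step is a loss of dinitrogen from a 2,5-disubstituted tetrazole to a nitrile imine.

Note for later: the saddle point and the minima on both sides were optimised at B3LYP-D3(BJ)/def2-SVP, and every other level here is a single point on those geometries. How high is the saddle point above the reactant? How far does that number differ when the dispersion term is switched off, when the basis set changes, and when a different level is used on the same structures? And what is the reaction energy in each case?

The level is B3LYP-D3(BJ)/def2-SVP in the gas phase and the energies are given in electronic energy, unless something else is named; a barrier is counted from the reactant at its lowest located minimum.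

At the geometry's own level, the step has a barrier in electronic energy above the reactant at its lowest located minimum at B3LYP-D3(BJ)/def2-SVP in the gas phase that comes to 45.5 kcal/mol. The two sides stand apart by a reaction energy in electronic energy between the separate, relaxed molecules of the two sides at B3LYP-D3(BJ)/def2-SVP in the gas phase that comes to 26.2 kcal/mol.

With the dispersion term left out and the basis set kept, the step has a barrier in electronic energy above the reactant at its lowest located minimum at B3LYP/def2-SVP//B3LYP-D3(BJ)/def2-SVP in the gas phase that comes to 45.6 kcal/mol. The two sides stand apart by a reaction energy in electronic energy between the separate, relaxed molecules of the two sides at B3LYP/def2-SVP//B3LYP-D3(BJ)/def2-SVP in the gas phase that comes to 23.2 kcal/mol. At B3LYP-D3(BJ)/def2-SVP, in electronic energy, the D3(BJ) dispersion term moves the barrier, counted from the reactant at its lowest located minimum, by 0.1 kcal/mol, which counts as about the same.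

Turning to the basis set, the step has a barrier in electronic energy above the reactant at its lowest located minimum at B3LYP-D3(BJ)/def2-TZVP//B3LYP-D3(BJ)/def2-SVP in the gas phase that comes to 42.2 kcal/mol. For the two sides, the calculation has a reaction energy in electronic energy between the separate, relaxed molecules of the two sides at B3LYP-D3(BJ)/def2-TZVP//B3LYP-D3(BJ)/def2-SVP in the gas phase that comes to 19.4 kcal/mol. In electronic energy in the gas phase, the change from B3LYP-D3(BJ)/def2-SVP to B3LYP-D3(BJ)/def2-TZVP//B3LYP-D3(BJ)/def2-SVP lowers the barrier, counted from the reactant at its lowest located minimum, by 3.3 kcal/mol.

The remaining single point gives the step a barrier in electronic energy above the reactant at its lowest located minimum at ωB97M-V/def2-TZVP//B3LYP-D3(BJ)/def2-SVP in the gas phase that comes to 53.3 kcal/mol. The two sides there stand apart by a reaction energy in electronic energy between the separate, relaxed molecules of the two sides at ωB97M-V/def2-TZVP//B3LYP-D3(BJ)/def2-SVP in the gas phase that comes to 27.3 kcal/mol. In electronic energy in the gas phase, the change from B3LYP-D3(BJ)/def2-SVP to ωB97M-V/def2-TZVP//B3LYP-D3(BJ)/def2-SVP raises the barrier, counted from the reactant at its lowest located minimum, by 7.7 kcal/mol.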